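Two new bonds have to be made in `C[C:9]#[N+:4][CH2-:2].C/[CH:1]=[CH:5]/C1CCC1>>C[C:9]1=[N:4][CH2:2][C@@H:5](C2CCC2)[C@@H:1]1C`: C9-C1 and C2-C5. No bond has to be broken outright; C1-C5 drops to a single bond. In the partner `[CH2-:2][N+:4]#[C:9]C`, C9 carries a methyl group and is triply bonded to N4, which bears the formal positive charge; N4 is also joined to C2, a methylene carbon with the formal negative charge. The other partner, `C/[CH:1]=[CH:5]/C1CCC1`, is an alkene whose double bond joins C1, which carries a methyl group, to C5, which carries a cyclobutyl group. C9 and C2 are the two ends of a chain of three atoms, and C1 and C5 are the two ends of the double bond. C9 pairs with C1, and C2 pairs with C5. The product `C[C:9]1=[N:4][CH2:2][C@@H:5](C2CCC2)[C@@H:1]1C` holds a five-membered ring. Read round that ring, the atoms run C9, N4, C2, C5, C1, with a double bond between C9 and N4 and no formal charge left on N4 or C2. The methyl group on C1 and the cyclobutyl group on C5 now stand on neighbouring ring atoms. The step drawn here, read from left to right, is a 1,3-dipolar cycloaddition of a nitrile ylide to an alkene.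

Three things remain open: the height of the barrier, the place of the transition state, and the order in which the two new bonds change. For the energies below, unless something else is named, barriers are counted from the complex of the two partners and given in electronic energy, in the gas phase, at B3LYP-D3(BJ)/def2-SVP. Bond orders are Wiberg bond orders in the IAO basis. Two pairs of atoms are the ones to watch along the path: C9 with C1, and C2 with C5. 25% of the way along the stretch of the path in which the bonds change, the electronic energy at B3LYP-D3(BJ)/def2-SVP in the gas phase lies 9.5 kcal/mol above the complex of the two partners; C9-C1 measures 2.55 Å (bond order 0.13), C2-C5 measures 2.71 Å (0.12). How high is the top of the climb? The calculation gives a barrier of 10.8 kcal/mol at B3LYP-D3(BJ)/def2-SVP in the gas phase, in electronic energy, above the complex of the two partners. Next to it stands a barrier of 12.7 kcal/mol at ωB97M-V/def2-TZVP//B3LYP-D3(BJ)/def2-SVP in the gas phase, in electronic energy, above the complex of the two partners. Where on the path does that top lie? The transition state comes at 39% of the stretch of the path in which the bonds change. How much of the change in bond order has been made at that point? The two forming bonds have made 24% of their change in bond order at the transition state, on average: by that measure (under 40% early, over 60% late) it is early; where it lies on the way, in per cent of the stretch, is another measure. And how do the two forming bonds compare there? At the transition state, C9-C1 and C2-C5 are about equally far along. Do C9-C1 and C2-C5 change together or one after the other? Along the path C2-C5 and C9-C1 change together. At what point does each reach the middle of its change? C9-C1 is half changed at 57% of the stretch of the path in which the bonds change, and C2-C5 is half changed at 56% of that stretch. At a point beyond the transition state, the distances to read are C9-C1 and C2-C5. 97% of the way along the stretch of the path in which the bonds change, the electronic energy at B3LYP-D3(BJ)/def2-SVP in the gas phase lies 44.1 kcal/mol below the complex of the two partners; C9-C1 measures 1.73 Å (bond order 0.90), C2-C5 measures 1.72 Å (0.92). The path goes on beyond the point at 97% of that stretch: the energy there is still 20.6 kcal/mol above the minimum at the product end of the path. The calculation puts the whole step at a -64.7 kcal/mol reaction energy at B3LYP-D3(BJ)/def2-SVP in the gas phase, in electronic energy, between the minima at the two ends of the path. On the same geometries the more reliable ωB97M-V/def2-TZVP gives this step a reaction energy of -72.9 kcal/mol.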